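`Fc1ccccc1[C:9]#[N+:3][O-:2].FC(F)(F)[C:1]#[CH:8]>>Fc1ccccc1-[c:9]1[n:3][o:2][c:1](C(F)(F)F)[cH:8]1`

`Fc1ccccc1[C:9]#[N+:3][O-:2].CO[C:1]#[CH:8]>>CO[c:1]1[o:2][n:3][c:9](-c2ccccc2F)[cH:8]1`

The pair shown is made of two reactions of a single class: from left to right as drawn, a 1,3-dipolar cycloaddition of a nitrile oxide to an alkyne each time.

One swap separates the two structures: a trifluoromethyl group in the trifluoromethyl member, joined through its carbon, and a methoxy group in the methoxy member, joined through its oxygen. Everything else in the drawings is shared, so one description covers both.

Left-hand side: two separate molecules. The nitrile oxide is the same in both members, with its fluorophenyl ring on C9, a triple bond C9-N3, a formal positive charge on N3 and a formal negative charge on O2. The alkyne has a triple bond C8-C1 and a hydrogen on C8.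

Right-hand side: one molecule, with a five-membered ring running C9, N3, O2, C1, C8 and no formal charges.

New on the right: C9-C8 and O2-C1, two bonds, each joining an atom of the nitrile oxide to an atom of the alkyne. Gone: the triple bonds C9-N3 and C8-C1 as triple bonds. Both atom pairs remain bonded, now as ring bonds.

Where the swapped group stands: directly on C1, an atom whose bonds change, on both sides. On the left C1 is an alkyne carbon. On the right C1 is the ring carbon bonded to O2 and C8, and in the methoxy member it therefore carries two oxygens.

Structures are not part of the comparison: reactants and products are those of B3LYP-D3(BJ)/def2-SVP, and so are the harmonic frequencies; the reaction energies compared come from the single level B3LYP-D3(BJ)/def2-SVP, for the gas phase; both reaction energies are defined alike: the difference between the separate, relaxed molecules of the two sides, with the left-hand side subtracted; a difference of 1.0 kcal/mol or less is too close to call; above that, the lower reaction energy is the more negative or less positive one; free energy is meant at 298.15 K, with each molecule as an ideal gas at 1 atm; where two molecules become one, the free motion of two is traded for vibration in one, and the entropy so lost puts the reaction energy in free energy above the electronic one.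

The trifluoromethyl member's reaction energy in electronic energy amounts to -84.1 kcal/mol, the methoxy member's to -91.1 kcal/mol: a difference of 7.0 kcal/mol, and the methoxy member lies lower.

In free energy, -66.9 kcal/mol is computed as the reaction energy of the trifluoromethyl member, -73.0 kcal/mol as that of the methoxy member; the difference comes to 6.1 kcal/mol, and the lower value belongs to the methoxy member.

The difference, the methoxy member's reaction energy less the trifluoromethyl member's, is what a formal exchange would cost or give: the methoxy member's reaction forwards together with the trifluoromethyl member's backwards.

Between electronic energy and free energy the shifts in reaction energy are +17.2 kcal/mol for the trifluoromethyl member, +18.1 kcal/mol for the methoxy member: the difference goes from -7.0 kcal/mol to -6.1 kcal/mol, a change of 0.9 kcal/mol.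

From 82 reactions of this class 101 pairs were formed and counted: a reaction energy shifts by 17.8 kcal/mol in the median, a difference by 0.8 kcal/mol (sizes only); eight in ten differences change by 1.6 kcal/mol at most; 61 pairs can be ranked in electronic energy, and in free energy the ranking is unchanged in 52, reversed in none and lost, as too close, in 9; this pair was itself counted.

If the pair is a new one of this class, carry the difference in electronic energy over unchanged; eight times out of ten the difference in free energy lies within 1.6 kcal/mol of that; of the 61 ranked pairs the ranking survives in 52; for a single reaction energy the median shift is 17.8 kcal/mol, two times the difference's 0.8 kcal/mol or more; what is measured is the change of the kind of energy, not the error of the harmonic treatment.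

This pair's own difference changes by 0.9 kcal/mol between the two settings, within the rule's 1.6 kcal/mol; and the methoxy member keeps the lower reaction energy from electronic energy to free energy.

How often such an estimate holds was counted on some computed cases of the class; for further cases it may hold less often.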